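`C[C:1]([O:3][CH2:9][C:4](c1ccc(C#N)cc1)=[CH2:2])=[S:6]`

Notes on this one, for later use.

Groups at the reacting atoms, as drawn. C1 carries a methyl group and stands between O3 and S6, joined to S6 by a double bond and to O3 by a single bond. O3 leads on to C9, a methylene carbon. C9 is joined to C4, and C4 carries a para-cyanophenyl group and a double bond to C2, a terminal methylene carbon. So the aryl group stands on the central carbon of the three-carbon unit, next to both methylene ends, and its cyano group sits at the far end of the benzene ring from C4. The whole step with its labels: `C[C:1]([O:3][CH2:9][C:4](c1ccc(C#N)cc1)=[CH2:2])=[S:6]>>C[C:1](=[O:3])[S:6][CH2:2][C:4](c1ccc(C#N)cc1)=[CH2:9]`.

The step drawn here, read from left to right, is a concerted [3,3] rearrangement of an O-allylic thiono compound to the S-allylic thiolo compound.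

Now the atom count on the left side. Walk from S6 through C1, O3, C9 and C4 to C2: that is a chain of six atoms with a double bond at each end, and S6 and C2 are its two termini, unbonded in the reactant. Two bonds are drawn as changing between single partners: S6-C2 forms, and O3-C9 breaks. The four bonds along the way get rewritten to match. C1-O3 rises to a double bond and S6-C1 drops to a single bond. On the carbon side, C9-C4 rises to a double bond and C4-C2 drops to a single bond.

Reading the product on the right: C1 still carries its methyl group, now with a double bond to O3 and a single bond to S6. S6 holds the three-carbon unit through C2, the carbon that was the terminal methylene in the reactant. C9, which held O3 on the left, is now the terminal methylene. C4 keeps its para-cyanophenyl group and sits in the middle of the unit as it did in the reactant, with its double bond now pointing at C9. The methyl group and the aryl group stay on their atoms throughout, and the cyano group stays as drawn.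

At the saddle point the reacting atoms S6, C1, O3, C9, C4 and C2 form a ring of six atoms, lying roughly as in the chair form of cyclohexane. What I want from the path is how far S6-C2 and O3-C9 have come at that point.

Energies are electronic, at B3LYP-D3(BJ)/def2-SVP in the gas phase, counted from the minimum at the reactant end of the path; how far a bond has come means the share made of its change in Wiberg bond order between the path's two ends.

This step's barrier is 28.9 kcal/mol and its reaction energy -11.8 kcal/mol.

The saddle point in numbers: S6-C2 2.56 Å (bond order 0.31) and O3-C9 1.88 Å (bond order 0.45).

There the two forming and breaking bonds have come 41% of their way on the mean; in its class, 205 steps computed alike, the median is 42% and eight of ten lie between 40% and 44%: this step lies at the lower edge of that span, within a point of its end.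

Of these steps the half with a reaction energy of -11.7 kcal/mol or under has its saddle points at a median of 41%, the other half at 43%: 2 points apart, the more downhill half the less far along, but step by step the tie is weak (a correlation of +0.47 between reaction energy and progress; under +0.50): in this class the two halves do not part clearly; this step is of the more downhill half.

Beside two other classes computed alike, from the most downhill on, each with its median reaction energy and the median of how far the bonds have come at its saddle points: 207 steps of the kind an addition of a singlet carbene to an alkyne (a cyclopropene forms): -55.8 kcal/mol, 27%; this step's own class, 205 steps: -11.7 kcal/mol, 42%; 171 steps of the kind a 1,3-shift of a silyl group from carbon to oxygen: -7.8 kcal/mol, 54%.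

Over the steps of this step's class the bond in S6-C2's place is the further along at the saddle point in 0 of every 100, the one in O3-C9's place in 77; in 23 the two are level or no call can be made; for this step no call can be made.

A next step of this step's class has 2 points to allow for around the class's median: eight of ten or more of its steps keep within that.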